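The acetyl member: `CC(=O)[C:2]1=[N:6][C@@H:7](C)[CH2:1]1>>CC(=O)[C:2](/[N:6]=[CH:7]/C)=[CH2:1]`. The cyanomethyl member: `C[C@@H:7]1[CH2:1][C:2](CC#N)=[N:6]1>>C/[CH:7]=[N:6]/[C:2](CC#N)=[CH2:1]`. Read from left to right, both reactions drawn here are of one class: each is a four-electron ring opening of a 1-azetine.

The single change between the two structures is the group on C2: an acetyl group in the acetyl member, a cyanomethyl group in the cyanomethyl member. In the acetyl member the carbonyl carbon is bonded straight to C2; in the cyanomethyl member a methylene carbon stands between C2 and the cyano group. Each reactant is a four-membered ring with one nitrogen in it. C2 is double-bonded to N6, N6 is bonded to C7, C7 carries a methyl group and a hydrogen, and C1, the ring methylene, is bonded to both C7 and C2. In both members C1-C7 breaks, and no bond forms. C1-C2 rises to a double bond, N6-C7 rises to a double bond, and C2-N6 drops to a single bond. The varied group's atom C2 sits next to C1, one end of the bond that breaks. Each product is an open chain with a methylene end at C1 and an imine carbon at C7, the group still on C2.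

The barriers are told in electronic energy, all of them at B3LYP-D3(BJ)/def2-SVP; which barrier is the lower is said only for gaps over 1.0 kcal/mol; the energies in both media rest on the geometries optimised in the gas phase; a barrier means, for both members, the height above the reactant at its lowest located minimum. In the gas phase the calculation gives 31.1 kcal/mol for the acetyl member and 32.1 kcal/mol for the cyanomethyl member: 1.0 kcal/mol apart, and so too close to call. For the acetyl member the barrier in a conductor-like polarizable continuum model of toluene is 30.8 kcal/mol, for the cyanomethyl member it is 32.1 kcal/mol: the two lie 1.3 kcal/mol apart, and the acetyl member has the lower barrier. With the change of medium the acetyl member's barrier moves by -0.3 kcal/mol and the cyanomethyl member's by 0.0 kcal/mol; the gap, the cyanomethyl member's barrier less the acetyl member's, goes from +1.0 kcal/mol to +1.3 kcal/mol: a move of 0.3 kcal/mol. With 399 pairs of 336 reactions of this class counted, the same change of medium moves a barrier by 0.2 kcal/mol in the median and a pair's gap by 0.2 kcal/mol, sizes without sign; eight of ten gaps move by 0.5 kcal/mol or less; the order that is called in the gas phase, in 266 pairs, stands in the conductor-like model of toluene in 256, is turned round in none and is too close to call in 10; this pair is among those counted. With a further pair of the class in view, carry the gap over from the gas phase to the conductor-like model of toluene unchanged and allow 0.5 kcal/mol, which covers eight cases of ten; a single barrier moves no further here than a gap: 0.2 kcal/mol in the median against 0.2 kcal/mol; what is counted is how the change of medium carries through a pair, not the error of the continuum model. With 0.3 kcal/mol, the move of this pair's gap lies within the 0.5 kcal/mol that eight of ten keep; too close to call in the gas phase, the pair's order is called in the conductor-like model of toluene: the acetyl member has the lower barrier.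

How often such an estimate holds was counted on some computed cases of the class; for further cases it may hold less often.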